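`c1c[cH:4][c:8](-[n:2]2[n:6]c(c[c:9]2[O:3]c2c(cc(cc2)S(Nc2sccn2)(=O)=O)C#N)C2CC2)[c:7]([F:5])c1`

A: Start with the neighbours of the moving bond, N2-C8, where the pyrazole meets the fluorophenyl ring, in this drawing: `c1c[cH:4][c:8](-[n:2]2[n:6]c(c[c:9]2[O:3]c2c(cc(cc2)S(Nc2sccn2)(=O)=O)C#N)C2CC2)[c:7]([F:5])c1`

B: Around N2-C8, C7 bears a fluorine, C4 bears a hydrogen, C9 bears an ether oxygen and N6 is bare. Farther out, the pyrazole carries a cyclopropyl group, and the ring on O3 carries a nitrile and a sulfonamide that leads to a thiazole.

A: What does the motion do?

B: The step is the passage of two joined aromatic rings through a common plane. In the flat form C9 lines up with C4, and N6 with C7. A second flat form, C9 beside C7, was left out.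

A: Who supplied the numbers?

B: Both energies and geometries were produced by OrbMol v2 (a neural network potential). Before the results, the blind forecast deserves a hearing, and it saw only the drawing and the motion.

A: The forecaster took an unsubstituted phenyl on such a ring as the baseline, one lying only slightly twisted, with the wide exterior angles of the azole leaving room and conjugation favouring flatness. The oxygen on C9 added real crowding, and the fluorine had to face either the lone pair on N6 or O3, so the forecaster pictured a clearly twisted start that held O3 away from the ortho positions and F5 away from that lone pair. The forecaster judged the specified arrangement the better of the two flat ones, with the small H4 against O3 in a tight contact partly offset by a weak attraction, and F5 beside N6 with no clash but a definite repulsion between lone pairs. Regained conjugation repaid only a little of that cost, the forecaster reasoned. The aryloxy group could swing away and the exterior angles could splay, and both softened the peak. Adding these up, the forecaster settled on a modest barrier, well below that of a biaryl with bulky groups on both sides.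

B: How far apart do the ring planes sit along the path?

A: The angle between the two ring planes is about 70° at the outset, 1° at the top and about 55° at the finish. On the twist at the start the forecaster offered 55°, which is about 15° too narrow.

B: Which contacts tighten?

A: Where C9 passes C4, O3···H4 closes to 2.11 Å at the top. Where N6 passes C7, the nearest approach is N6···F5 at 2.58 Å. The torsion C9-N2-C8-C7 measures 179° at the top.

B: And the bond itself, with its angle?

A: N2-C8 is 1.42 Å at the outset, 1.42 Å at the top and 1.41 Å at the finish. The angle N2-C8-C4 stays at 121° throughout. The potential stands in for ωB97M-V/def2-TZVPD.

B: What about the energies?

A: Numbers mean gas-phase electronic energy, counted from the starting form. The path crests at a barrier of 6.6 kcal/mol. The path was traced from a single starting conformer. Counted from the start, the final form is 1.4 kcal/mol higher. The profile also holds a return barrier of 5.2 kcal/mol.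

B: And the verdict on the forecast energy?

A: The guess for the barrier, 5.0 kcal/mol, proved 1.6 kcal/mol too low.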